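In `COC(=O)[C@:8]12[CH:7]=[CH:1][C@H:2]([C:6](=O)[O:4]1)[C:9](C)=[CH:3]2>>COC(=O)[c:8]1[cH:7][cH:1][cH:2][c:9](C)[cH:3]1.O=[C:6]=[O:4]`, the bonds that have to be broken are C2-C6 and C8-O4; no pair of atoms that stands apart on the left is joined on the right.

The step drawn here, read from left to right, is a retro-Diels-Alder loss of carbon dioxide from the bicyclic adduct of a 2-pyrone and an alkyne.

What is the molecule on the left? `COC(=O)[C@:8]12[CH:7]=[CH:1][C@H:2]([C:6](=O)[O:4]1)[C:9](C)=[CH:3]2` is a bicyclic lactone with C2 and C8 as its bridgeheads. Three bridges link them: the drawn double bond C1-C7, the drawn double bond C9-C3, and the lactone unit O4-C6, in which C6 carries a carbonyl oxygen.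

What stands at the atoms of the broken bonds? C8 carries the methyl ester group, and C2 carries a hydrogen atom. The methyl group sits on C9.

What are the molecules on the right? `COC(=O)[c:8]1[cH:7][cH:1][cH:2][c:9](C)[cH:3]1` is a benzene ring in which the methyl ester group on C8 and the methyl group on C9 have C3 between them. `O=[C:6]=[O:4]` is carbon dioxide, built from C6, O4 and the carbonyl oxygen of the lactone.

Which of the remaining bonds change as drawn? O4-C6 rises to a double bond in the carbon dioxide. C2-C1, C2-C9, C7-C8 and C8-C3 gain double-bond character in the benzene ring. C1-C7 and C9-C3 drop from drawn double bonds to bonds of that ring.

Both reaction energies are differences between the separate, relaxed molecules of the two sides, product side less reactant side; everything here is at B3LYP-D3(BJ)/def2-SVP in the gas phase, the geometries and harmonic frequencies too; throughout this class one molecule becomes two. A correction of -1.6 kcal/mol leads from this step's reaction energy of -53.0 kcal/mol in electronic energy to -54.6 kcal/mol with zero-point energy. The correction is a change in zero-point energy, the energy that every vibration keeps even at absolute zero: where one molecule splits, some of its vibrations turn into translation and rotation of the two parts, which takes from the product side's zero-point energy. Over 8,144 computed steps of every class in which one molecule becomes two (up to 24 non-hydrogen atoms), the median of the corrections is -3.8 kcal/mol and four in five fall between -5.0 kcal/mol and -2.4 kcal/mol; for a step whose class is not counted, that gives: electronic reaction energy less 3.8 kcal/mol, margin 1.4 kcal/mol. In this one class 367 steps are counted: median correction -2.1 kcal/mol, four fifths of them between -2.4 kcal/mol and -1.6 kcal/mol; the step told here stands at the upper end of that range. The reaction energy with zero-point energy of a further step of this class is estimated by its electronic reaction energy less 2.1 kcal/mol, the margin being 0.5 kcal/mol (how far that range reaches from its median); a margin here is on the correction alone, not on the reaction energy's own accuracy. The coarser rule, worked on this step, gives -56.8 kcal/mol where the calculation has -54.6 kcal/mol: 2.2 kcal/mol apart, outside the coarser rule's margin of 1.4 kcal/mol. The class's rule yields -53.0 kcal/mol less 2.1 kcal/mol, that is -55.1 kcal/mol, and leaves 0.5 kcal/mol to the computed -54.6 kcal/mol: inside the class's margin of 0.5 kcal/mol; the nearer estimate is the class's.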